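`CC(C)/[CH:4]=[S+:2]/[O-:5].C/[CH:7]=[CH:6]\C(F)(F)F>>CC(C)[C@H:4]1[S:2][O:5][C@@H:7](C)[C@H:6]1C(F)(F)F`

`CC(C)/[CH:4]=[S+:2]/[O-:5].CC/[CH:6]=[CH:7]\C>>CC[C@@H:6]1[C@H:4](C(C)C)[S:2][O:5][C@@H:7]1C`

The pair shown is made of two reactions of a single class: from left to right as drawn, a 1,3-dipolar cycloaddition of a sulfine (a thiocarbonyl oxide) to an alkene each time.

One group separates the two drawings: C6 of the alkene carries a trifluoromethyl group in the trifluoromethyl member and an ethyl group in the ethyl member. Each left-hand side holds two separate molecules. One is the same sulfine in both members, with S2 standing between C4 and O5, a double bond from C4 to S2, a formal positive charge on S2 and a formal negative charge on O5. The other is the alkene, with its double bond between C6 and C7. Each right-hand side holds one neutral molecule, a five-membered ring running C4, S2, O5, C7, C6 and back to C4. Two new bonds stand there that the left-hand side lacks: C4-C6 forms and O5-C7 forms. C4-S2 drops to a single bond, and C6-C7 drops to a single bond, so both double bonds are gone, and the formal charges are gone as well. The changed group sits directly on C6, an atom whose bonds change: an alkene carbon on the left-hand side, a ring carbon bonded to C4 and C7 on the right-hand side.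

At neither level is a structure relaxed again: reactants and products stand as optimised at B3LYP-D3(BJ)/def2-SVP; a difference of 1.0 kcal/mol or less is too close to call; above that, the lower reaction energy is the more negative or less positive one; both reaction energies are defined alike: the difference between the separate, relaxed molecules of the two sides, with the left-hand side subtracted; neither the kind of energy nor the medium changes: each number is an electronic reaction energy in the gas phase. The trifluoromethyl member has a reaction energy of -44.9 kcal/mol at B3LYP-D3(BJ)/def2-SVP, the ethyl member one of -43.0 kcal/mol; the two differ by 1.9 kcal/mol, with the trifluoromethyl member the lower. At B3LYP-D3(BJ)/def2-TZVP the reaction energy of the trifluoromethyl member is -24.1 kcal/mol and that of the ethyl member -25.0 kcal/mol: a difference of 0.9 kcal/mol, too close to call. The difference, the ethyl member's reaction energy less the trifluoromethyl member's, is what a formal exchange would cost or give: the ethyl member's reaction forwards together with the trifluoromethyl member's backwards. Between B3LYP-D3(BJ)/def2-SVP and B3LYP-D3(BJ)/def2-TZVP the shifts in reaction energy are +20.8 kcal/mol for the trifluoromethyl member, +18.0 kcal/mol for the ethyl member; the difference was +1.9 kcal/mol and becomes -0.9 kcal/mol: a change of 2.8 kcal/mol. For 480 pairs from 376 reactions of the class, 0.6 kcal/mol is the median size of a difference's change, 18.3 kcal/mol that of a reaction energy's shift; in eight pairs out of ten the change is 1.5 kcal/mol or less; of 374 pairs with a lower member at B3LYP-D3(BJ)/def2-SVP, that member is still the lower at B3LYP-D3(BJ)/def2-TZVP in 329, the other one in 2, and the call is too close in 43; that count includes this pair. If a further pair from the class is to be judged, the difference at B3LYP-D3(BJ)/def2-SVP is kept as the estimate at B3LYP-D3(BJ)/def2-TZVP, with 1.5 kcal/mol either way covering eight cases out of ten; the ranking is kept in 329 of 374 ranked pairs; single reaction energies are shifted at least twice as much, 18.3 kcal/mol against 0.6 kcal/mol in the median; the accuracy of either level is not what these counts test. Carried over unchanged, this pair's difference would be off by 2.8 kcal/mol, outside the 1.5 kcal/mol allowed; the ranking that can be given at B3LYP-D3(BJ)/def2-SVP, with the trifluoromethyl member lower, is too close to call at B3LYP-D3(BJ)/def2-TZVP.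

How often such an estimate holds was counted on some computed cases of the class; for further cases it may hold less often.

On the same geometries the more reliable ωB97M-V/def2-TZVP gives reaction energies of -35.1 kcal/mol for the trifluoromethyl member and -35.4 kcal/mol for the ethyl member.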